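`C[C@H:2](Cl)[C:5](=O)[N:3]=[N+:1]=[N-:8]`

The bond to be made is C2-N3, and the bonds to be broken are C2-C5 and N3-N1; in the same step, C5-N3 rises to a double bond and N1-N8 rises to a triple bond. The whole change is drawn as `C[C@H:2](Cl)[C:5](=O)[N:3]=[N+:1]=[N-:8]>>C[C@H:2](Cl)[N:3]=[C:5]=O.[N:1]#[N:8]`. The reactant is one molecule, `C[C@H:2](Cl)[C:5](=O)[N:3]=[N+:1]=[N-:8]`, and its carbon skeleton is a chain of three atoms: an unlabelled methyl carbon, then C2, then C5. C2 carries four neighbours: the methyl group, a chlorine atom, a hydrogen atom and C5. C5 is a carbonyl carbon, with its oxygen atom joined by a double bond and N3 joined by a single bond. N3 begins a chain of three nitrogen atoms, and the labels do not run in numerical order along it: N1 stands in the middle and N8 at the free end. As drawn, N1 bears a formal positive charge, N8 bears a formal negative charge, and N3 bears none.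

Two molecules stand on the product side. The first is the isocyanate `C[C@H:2](Cl)[N:3]=[C:5]=O`. The methyl group, the chlorine atom and the hydrogen atom all remain on C2, whose fourth neighbour in this product is N3. The oxygen atom remains on C5, which now stands between N3 and that oxygen atom, with a double bond on each side. The second product is dinitrogen, `[N:1]#[N:8]`, made up of N1 and N8 and holding no carbon atom. Both products are drawn without formal charges. C2 is a stereocentre on both sides of the arrow, drawn with the same sense, and N3 takes the position that C5 holds in the reactant.

As drawn, this reaction is a Curtius rearrangement; a card of that class is counted over 34 such reactions that we have computed ourselves, each with a path that joins its two ends; all of them start from an acyl azide in which a secondary carbon shifts (Curtius). The level is ωB97M-V/def2-TZVP//B3LYP-D3(BJ)/def2-SVP in the gas phase, the energies are electronic, and a barrier counts from the minimum at the reactant end of the path. The card's barriers have a median of 26.5 kcal/mol; eight of ten lie between 25.7 kcal/mol and 29.6 kcal/mol. The card's test on itself: each member is left out in turn and given the median of the others; the mean absolute error is 1.1 kcal/mol, and 79% of the estimates lie within two kcal/mol. The card's estimate for this reaction, made without it, comes to 26.5 kcal/mol. Its calculated barrier is 27.8 kcal/mol. Among the card's barriers this one lies inside the span that holds eight of ten. At 1.3 kcal/mol too low, the estimate's miss is about as large as the card's mean error of 1.1 kcal/mol. At the saddle point, C2-N3: between 2.19 Å and 2.26 Å in eight of ten of the card's reactions, 2.20 Å by the card's estimate, 2.18 Å in the calculation; C2-C5: between 1.60 Å and 1.64 Å in eight of ten of the card's reactions, 1.60 Å by the card's estimate, 1.62 Å in the calculation; N3-N1: between 1.75 Å and 1.81 Å in eight of ten of the card's reactions, 1.79 Å by the card's estimate, 1.81 Å in the calculation. Judged by how far the bond changes have come, the transition state is early.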